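As drawn, `Clc1ccc([N:6]=[N+:8]=[N-:4])cc1.C[C:1]1=[C:3](C)C(=O)OC1=O>>C[C@@:1]12C(=O)OC(=O)[C@:3]1(C)[N:4]=[N:8][N:6]2c1ccc(Cl)cc1` places a para-chlorophenyl ring on N6 at one end of the azide chain, leaves N4 at the other end without a substituent, and gives each of the alkene carbons C1 and C3 one methyl group and one carbonyl group of a five-membered anhydride ring. Two bonds must form, N6-C1 and N4-C3, and they close a new five-membered ring of N6, N8, N4, C3 and C1. C1-C3 drops to a single bond, and so does N6-N8. The step drawn here, read from left to right, is a 1,3-dipolar cycloaddition of an azide to an alkene.

The forecaster reasoned that the two carbonyl groups leave the alkene electron-poor, so that the filled pi system of the azide would donate into the empty pi orbital of the alkene. The forecaster judged the two methyl groups a real burden for an azide approaching a fully substituted double bond, and it reasoned that they would push the barrier above that of a monosubstituted electron-poor alkene. The forecaster thought that turning one carbon-carbon pi bond and one nitrogen-nitrogen pi bond into two sigma bonds would release energy. It reasoned that the stabilization lost by the azide and the eclipsing of the two quaternary carbons would eat part of that gain, and it expected an exothermic step all the same.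

How high is the saddle point, then? Unless something else is named, an energy here is an electronic energy at ωB97M-V/def2-TZVP on geometries from B3LYP-D3(BJ)/def2-SVP in the gas phase and a barrier is counted from the separated molecules. The calculation arrives at a barrier that comes to 19.7 kcal/mol in electronic energy above the separated molecules at ωB97M-V/def2-TZVP//B3LYP-D3(BJ)/def2-SVP in the gas phase. For the height of this saddle point, the blind forecast of 25.0 kcal/mol for the barrier in electronic energy above the separated molecules at ωB97M-V/def2-TZVP//B3LYP-D3(BJ)/def2-SVP in the gas phase turned out 5.3 kcal/mol too high.

That figure is only one of several for the same structure. Zero-point energy is the vibrational energy that a molecule keeps even at absolute zero. With this term included, the saddle point stands at a barrier that comes to 20.5 kcal/mol in electronic energy with zero-point energy above the separated molecules at ωB97M-V/def2-TZVP//B3LYP-D3(BJ)/def2-SVP in the gas phase. Enthalpy brings a barrier that comes to 19.9 kcal/mol in enthalpy above the separated molecules at ωB97M-V/def2-TZVP//B3LYP-D3(BJ)/def2-SVP in the gas phase. The step to free energy brings a barrier that comes to 34.0 kcal/mol in free energy (harmonic, 1 atm) above the separated molecules at ωB97M-V/def2-TZVP//B3LYP-D3(BJ)/def2-SVP in the gas phase. The barrier, counted from the separated molecules, rises by 14.3 kcal/mol when free energy (harmonic, 1 atm) takes the place of electronic energy at B3LYP-D3(BJ)/def2-SVP in the gas phase. The treatment of the low modes then yields a barrier that comes to 34.9 kcal/mol in free energy (low modes after Grimme, 1 atm) above the separated molecules at ωB97M-V/def2-TZVP//B3LYP-D3(BJ)/def2-SVP in the gas phase. The standard state is the remaining choice: the harmonic treatment yields a barrier that comes to 32.1 kcal/mol in free energy (harmonic, 1 M) above the separated molecules at ωB97M-V/def2-TZVP//B3LYP-D3(BJ)/def2-SVP in the gas phase, and the low-mode treatment yields a barrier that comes to 33.0 kcal/mol in free energy (low modes after Grimme, 1 M) above the separated molecules at ωB97M-V/def2-TZVP//B3LYP-D3(BJ)/def2-SVP in the gas phase.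

Where does the step lead? The path closes on a reaction energy that comes to -11.8 kcal/mol in electronic energy between the minima at the two ends of the path at ωB97M-V/def2-TZVP//B3LYP-D3(BJ)/def2-SVP in the gas phase. The same two minima give a reaction energy that comes to -4.9 kcal/mol in electronic energy between the minima at the two ends of the path at B3LYP-D3(BJ)/def2-SVP in the gas phase. The separate molecules give a reaction energy that comes to -20.4 kcal/mol in electronic energy between the separate, relaxed molecules of the two sides at ωB97M-V/def2-TZVP//B3LYP-D3(BJ)/def2-SVP in the gas phase. The blind forecast of -20.0 kcal/mol for the reaction energy in electronic energy between the separate, relaxed molecules of the two sides at ωB97M-V/def2-TZVP//B3LYP-D3(BJ)/def2-SVP in the gas phase turned out 0.4 kcal/mol too high, which counts as a hit.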